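`COC(=O)[C:7]1=[CH:8][CH:2]=[CH:4][C@H:3]1[SiH3:9]>>COC(=O)[C:7]1([SiH3:9])[CH:8]=[CH:2][CH:4]=[CH:3]1`

`CO[C:7]1=[CH:8][CH:2]=[CH:4][C@@H:3]1[SiH3:9]>>CO[C:7]1([SiH3:9])[CH:8]=[CH:2][CH:4]=[CH:3]1`

The pair shown is made of two reactions of a single class: from left to right as drawn, a [1,5]-sigmatropic shift of a silyl group around a cyclopentadiene ring each time.

Both reactions start from the same five-membered carbon ring, made of C7, C8, C2, C4 and C3, and both carry the same silyl group, its silicon labelled Si9. On the left-hand side of each reaction, C3 is the one saturated ring carbon: it holds Si9 and a single hydrogen, and it is bonded to C7 and C4. On the right-hand side of each, C7 is the saturated ring carbon, and it holds Si9. Reading across the arrow as a bench chemist reads a drawing, Si9-C7 forms and Si9-C3 breaks. In the ring, C3-C4 rises to a double bond, C8-C2 rises to a double bond, C7-C8 drops to a single bond and C2-C4 drops to a single bond. The one group that is changed stands on C7: the methoxycarbonyl member has a methoxycarbonyl group there, joined through its carbonyl carbon, and the methoxy member has a methoxy group, joined through its oxygen. On the left-hand side this group stands on an atom whose bonds change, right next to C3, the carbon holding Si9. On the right-hand side it shares C7 with Si9.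

Reactants and products keep the structures optimised at B3LYP-D3(BJ)/def2-SVP, at whichever level their energy is computed; for both members the reaction energy is taken between the reactant and the product, each at its lowest located minimum, right-hand side less left-hand side; lower means more negative or less positive, and a lower member is named only where the two differ by more than 1.0 kcal/mol; the four reaction energies are electronic energies, computed for the gas phase.

The reaction energies at M06-2X/def2-TZVP are 4.8 kcal/mol (the methoxycarbonyl member) and 14.5 kcal/mol (the methoxy member); the two differ by 9.7 kcal/mol, with the methoxycarbonyl member the lower.

At ωB97M-V/def2-TZVP the methoxycarbonyl member shows a reaction energy of 4.5 kcal/mol, the methoxy member one of 14.1 kcal/mol; the methoxycarbonyl member's reaction energy is the lower of the two, by 9.6 kcal/mol.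

The difference, the methoxy member's reaction energy less the methoxycarbonyl member's, is what a formal exchange would cost or give: the methoxy member's reaction forwards together with the methoxycarbonyl member's backwards.

Between M06-2X/def2-TZVP and ωB97M-V/def2-TZVP the shifts in reaction energy are -0.3 kcal/mol for the methoxycarbonyl member, -0.4 kcal/mol for the methoxy member; the difference between the two changes by 0.1 kcal/mol, from +9.7 kcal/mol to +9.6 kcal/mol.

From 107 reactions of this class 132 pairs were formed and counted: a reaction energy shifts by 0.4 kcal/mol in the median, a difference by 0.3 kcal/mol (sizes only); eight in ten differences change by 0.6 kcal/mol at most; of 114 pairs with a lower member at M06-2X/def2-TZVP, that member is still the lower at ωB97M-V/def2-TZVP in 111, the other one in none, and the call is too close in 3; that count includes this pair.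

Looking ahead to the next pair of this class, carry the difference at M06-2X/def2-TZVP over unchanged; eight times out of ten the difference at ωB97M-V/def2-TZVP lies within 0.6 kcal/mol of that; of the 114 ranked pairs the ranking survives in 111; for a single reaction energy the median shift is 0.4 kcal/mol, above the difference's 0.3 kcal/mol yet under two times that; whether either level is right in itself, these counts do not say.

Carried over unchanged, this pair's difference would be off by 0.1 kcal/mol, within the 0.6 kcal/mol allowed; and the methoxycarbonyl member keeps the lower reaction energy from M06-2X/def2-TZVP to ωB97M-V/def2-TZVP.

How often such an estimate holds was counted on some computed cases of the class; for further cases it may hold less often.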